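`C[C:7]1=[CH:9][CH2:2][N:4]=[N:6][CH2:1]1`

We start with what the ring carries: a methyl group sits on C7, which is double-bonded to C9. C1 is a methylene carbon on C7 and C2 is a methylene carbon on C9. C1 is bonded to N6 and C2 to N4, and those two nitrogens share a double bond. Here is the step on the board: `C[C:7]1=[CH:9][CH2:2][N:4]=[N:6][CH2:1]1>>C[C:7]([CH:9]=[CH2:2])=[CH2:1].[N:4]#[N:6]`. The step drawn here, read from left to right, is a retro-Diels-Alder loss of dinitrogen from a 3,6-dihydropyridazine to a diene. Reading the two sides against each other, we see that C2-N4 and C1-N6 break, C2-C9 and C7-C1 rise to double bonds, C9-C7 drops to a single bond, and N6-N4 rises to a triple bond.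

How high is the climb, and where does the step end up? The forecaster reasoned that breaking the two carbon-nitrogen bonds would cost much. It reasoned that the nitrogen triple bond and the two new carbon-carbon pi bonds would more than pay for that, and that the step should run strongly downhill. The forecaster expected the emerging triple bond to be felt already at the transition state, and it thought this should ease the climb.

Now we need energies on the board. For everything that comes, the level is ωB97M-V/def2-TZVP//B3LYP-D3(BJ)/def2-SVP in the gas phase and the energies are given in electronic energy, unless something else is named; a barrier is counted from the reactant at its lowest located minimum. The calculation finds a barrier of 13.9 kcal/mol in electronic energy above the reactant at its lowest located minimum at ωB97M-V/def2-TZVP//B3LYP-D3(BJ)/def2-SVP in the gas phase. As to the height of that climb, the blind forecast of 30.0 kcal/mol for the barrier in electronic energy above the reactant at its lowest located minimum at ωB97M-V/def2-TZVP//B3LYP-D3(BJ)/def2-SVP in the gas phase lies 16.1 kcal/mol over the calculated value.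

We keep the geometries now and vary the method. With the saddle point and the minima on both sides kept as optimised at B3LYP-D3(BJ)/def2-SVP, the barrier in electronic energy above the reactant at its lowest located minimum in the gas phase comes to 10.8 kcal/mol at B3LYP-D3(BJ)/def2-SVP, 15.0 kcal/mol at PBE0-D3(BJ)/def2-SVP, 16.6 kcal/mol at ωB97X-D/def2-SVP, 14.7 kcal/mol at ωB97X-D/def2-TZVP and 13.9 kcal/mol at ωB97M-V/def2-TZVP. Taking the shifts one by one, going from B3LYP-D3(BJ)/def2-SVP to PBE0-D3(BJ)/def2-SVP//B3LYP-D3(BJ)/def2-SVP, in electronic energy in the gas phase, raises the barrier, counted from the reactant at its lowest located minimum, by 4.2 kcal/mol. Then, going from B3LYP-D3(BJ)/def2-SVP to ωB97X-D/def2-SVP//B3LYP-D3(BJ)/def2-SVP, in electronic energy in the gas phase, raises the barrier, counted from the reactant at its lowest located minimum, by 5.9 kcal/mol. And with the basis enlarged, going from B3LYP-D3(BJ)/def2-SVP to ωB97X-D/def2-TZVP//B3LYP-D3(BJ)/def2-SVP, in electronic energy in the gas phase, raises the barrier, counted from the reactant at its lowest located minimum, by 4.0 kcal/mol.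

We turn to where the step leads. We arrive at a reaction energy in electronic energy between the minima at the two ends of the path at ωB97M-V/def2-TZVP//B3LYP-D3(BJ)/def2-SVP in the gas phase that comes to -34.6 kcal/mol. Beside it we write a reaction energy in electronic energy between the minima at the two ends of the path at B3LYP-D3(BJ)/def2-SVP in the gas phase that comes to -29.8 kcal/mol. The last entry on the board is a reaction energy in electronic energy between the separate, relaxed molecules of the two sides at ωB97M-V/def2-TZVP//B3LYP-D3(BJ)/def2-SVP in the gas phase that comes to -36.4 kcal/mol. The blind forecast of -45.0 kcal/mol for the reaction energy in electronic energy between the separate, relaxed molecules of the two sides at ωB97M-V/def2-TZVP//B3LYP-D3(BJ)/def2-SVP in the gas phase lies 8.6 kcal/mol under the calculated value.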